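`C/C(c1ccccn1)=[C:1]1\[CH2:9][C:2](=O)[O:6]1`

The reactant holds a four-membered lactone ring. In this ring, C2 carries the carbonyl oxygen and is bonded to the ring oxygen O6 and to the methylene carbon C9. C1 closes the ring between C9 and O6, and its exocyclic double bond leads to a carbon that bears a methyl group and a pyridine ring. The step as drawn is `C/C(c1ccccn1)=[C:1]1\[CH2:9][C:2](=O)[O:6]1>>CC(c1ccccn1)=[C:1]=[CH2:9].O=[C:2]=[O:6]`. The step drawn here, read from left to right, is a loss of carbon dioxide from a 4-alkylidene beta-lactone to an allene. The ring bonds C9-C2 and O6-C1 break, while C9-C1 and C2-O6 each rise to a double bond.

From the structures one would expect the charge that the opening ring can support to decide the sequence. The forecaster reasoned that stretching O6-C1 would leave positive character on the vinylic carbon C1 and that this carbon would be poorly stabilised. It reasoned that stretching C9-C2 would put negative character on C9 and that this charge could spread through C1 into the pyridine ring and onto its nitrogen. It thought that positive character at C2 would be well stabilised by the two oxygens. The forecaster concluded that C9-C2 would lengthen ahead of O6-C1 in a single passage over one saddle point. The forecaster assumed that the bond going first would have to be mostly broken before the other started; the transition state should then sit midway along the coordinate. The forecaster expected the pyridyl group to lower the barrier somewhat.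

In what comes next, barriers are counted from the minimum at the reactant end of the path; unless something else is named they are given in electronic energy, in the gas phase, at B3LYP-D3(BJ)/def2-SVP. Here bond orders are Wiberg bond orders in the IAO basis. Start with the ring bonds C9-C2 and O6-C1: at 1% of the stretch of the path in which the bonds change the electronic energy at B3LYP-D3(BJ)/def2-SVP in the gas phase is 11.0 kcal/mol above the minimum at the reactant end of the path, with C9-C2 at 1.52 Å (bond order 0.94), O6-C1 at 1.60 Å (0.87).

Where does the transition state lie? The transition state lies at 58% of the stretch of the path in which the bonds change. On the position of the saddle point, the blind forecast that the transition state would be central does not hold: the two breaking bonds have made 61% of their change in bond order at the transition state, on average: by that measure (under 40% early, over 60% late) it is late; where it lies on the way, in per cent of the stretch, is another measure.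

Do the two bonds change together or one after the other? The blind forecast that C9-C2 would change before O6-C1 along the path does not hold: along the path O6-C1 changes before C9-C2. In numbers, O6-C1 reaches half of its change at 39% of the stretch of the path in which the bonds change, and C9-C2 reaches half of its change at 64% of that stretch. At the transition state, O6-C1 is further along than C9-C2.

The saddle point stands at a 52.1 kcal/mol barrier in electronic energy above the minimum at the reactant end of the path at ωB97M-V/def2-TZVP//B3LYP-D3(BJ)/def2-SVP in the gas phase. The path's own profile has a 47.8 kcal/mol barrier in electronic energy above the minimum at the reactant end of the path at B3LYP-D3(BJ)/def2-SVP in the gas phase. The blind forecast of 32.0 kcal/mol for the barrier in electronic energy above the minimum at the reactant end of the path at B3LYP-D3(BJ)/def2-SVP in the gas phase lies 15.8 kcal/mol under the calculated value. Regarding the overall shape of the path, the blind forecast that the path would run in one stage holds: the path runs in one stage.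

The bond to watch next is C9-C2, with O6-C1 beside it: at 73% of the stretch of the path in which the bonds change the electronic energy at B3LYP-D3(BJ)/def2-SVP in the gas phase is 41.8 kcal/mol above the minimum at the reactant end of the path, with C9-C2 at 1.94 Å (bond order 0.32), O6-C1 at 2.35 Å (0.04). At 73% of that stretch the path is not yet at its end: the energy there lies 44.0 kcal/mol above the minimum at the product end of the path. The calculation gives a reaction energy in electronic energy between the minima at the two ends of the path at B3LYP-D3(BJ)/def2-SVP in the gas phase that comes to -2.2 kcal/mol.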